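The step is drawn as `CCOC(=O)/[CH:5]=[S+:4]/[O-:9].FC(F)(F)[C:7]#[CH:2]>>CCOC(=O)[C@@H:5]1[S:4][O:9][C:7](C(F)(F)F)=[CH:2]1`. On the left, C5 carries the ester group and one hydrogen and is double-bonded to S4, which bears a formal positive charge; O9, bonded to S4, bears a formal negative charge. In the alkyne, C7 carries the trifluoromethyl group and C2 carries a hydrogen. Two bonds form: C5-C2 joins the ester-bearing carbon to the hydrogen-bearing alkyne carbon, and O9-C7 joins the oxygen to the carbon with the trifluoromethyl group. C5-S4 drops to a single bond, and C2-C7, drawn triple on the left, is drawn double in the product. Neither S4 nor O9 has a formal charge in the product.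

The step drawn here, read from left to right, is a 1,3-dipolar cycloaddition of a sulfine (a thiocarbonyl oxide) to an alkyne. This sulfine has two forms, and this step starts from the one with the larger group on carbon across from the oxygen; its barrier and reaction energy count from that form alone.

At the transition state the reacting atoms form a ring of five atoms, and the ester group is s-trans, with its carbonyl oxygen on the side of its bond to C5 away from the double bond C5-S4. How high is the barrier at this saddle point? And how far does that figure move from one kind of energy to the next, and in which direction?

What follows is electronic energy at ωB97M-V/def2-TZVP on geometries from B3LYP-D3(BJ)/def2-SVP in the gas phase, with each barrier counted from the separated molecules, wherever nothing else is named. The calculation assigns this saddle point a barrier of 20.0 kcal/mol at ωB97M-V/def2-TZVP//B3LYP-D3(BJ)/def2-SVP in the gas phase, in electronic energy, above the separated molecules.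

Zero-point energy is the vibrational energy that a molecule keeps even in its lowest vibrational state. With that term in place, the step shows a barrier of 20.7 kcal/mol at ωB97M-V/def2-TZVP//B3LYP-D3(BJ)/def2-SVP in the gas phase, in electronic energy with zero-point energy, above the separated molecules. On the same question, going from electronic energy to electronic energy with zero-point energy at B3LYP-D3(BJ)/def2-SVP in the gas phase moves the barrier, counted from the separated molecules, by 0.7 kcal/mol: the two values count as about the same.

Enthalpy is the next kind, and here the step has a barrier of 20.4 kcal/mol at ωB97M-V/def2-TZVP//B3LYP-D3(BJ)/def2-SVP in the gas phase, in enthalpy, above the separated molecules. For this kind, going from electronic energy to enthalpy at B3LYP-D3(BJ)/def2-SVP in the gas phase moves the barrier, counted from the separated molecules, by 0.4 kcal/mol: the two values count as about the same.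

Free energy comes next, and its plainest form gives a barrier of 32.5 kcal/mol at ωB97M-V/def2-TZVP//B3LYP-D3(BJ)/def2-SVP in the gas phase, in free energy (harmonic, 1 atm), above the separated molecules. Going from electronic energy to free energy (harmonic, 1 atm) at B3LYP-D3(BJ)/def2-SVP in the gas phase raises the barrier, counted from the separated molecules, by 12.5 kcal/mol.

Two choices remain open within free energy: the treatment of low modes and the standard state. Changing the treatment of low modes alone gives a barrier of 33.8 kcal/mol at ωB97M-V/def2-TZVP//B3LYP-D3(BJ)/def2-SVP in the gas phase, in free energy (low modes after Grimme, 1 atm), above the separated molecules. Changing the standard state alone gives a barrier of 30.6 kcal/mol at ωB97M-V/def2-TZVP//B3LYP-D3(BJ)/def2-SVP in the gas phase, in free energy (harmonic, 1 M), above the separated molecules. With both choices applied, the saddle point stands at a barrier of 31.9 kcal/mol at ωB97M-V/def2-TZVP//B3LYP-D3(BJ)/def2-SVP in the gas phase, in free energy (low modes after Grimme, 1 M), above the separated molecules.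

Where does the step lead? The path ends at a reaction energy of -61.0 kcal/mol at B3LYP-D3(BJ)/def2-SVP in the gas phase, in electronic energy, between the minima at the two ends of the path. The calculation also finds a reaction energy of -52.3 kcal/mol at ωB97M-V/def2-TZVP//B3LYP-D3(BJ)/def2-SVP in the gas phase, in electronic energy, between the minima at the two ends of the path.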